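`[Au+:7]<-1(<-[C:3](#[C:6]1c1c(c(cc([nH]1)/C=C/C(=O)c1ccc(c(OC)c1)OC)=[O:2])[OH:4])C)<-[P:1](C(C)C)(C(C)C)C(C)C`

Start with what stays put on both sides of the step: the six-membered ring with its hydrogen-bearing nitrogen and carbonyl oxygen O2, the chain running from that ring through a carbon-carbon double bond and a ketone to a benzene ring with two methoxy groups, the methyl on C3, the hydrogen H4 on O4, and the bond from P1 to Au7. Here is the step itself: `[Au+:7]<-1(<-[C:3](#[C:6]1c1c(c(cc([nH]1)/C=C/C(=O)c1ccc(c(OC)c1)OC)=[O:2])[OH:4])C)<-[P:1](C(C)C)(C(C)C)C(C)C>>[Au:7]([c:6]1c2[nH]c(/C=C/C(c3cc(OC)c(OC)cc3)=O)cc(=[O:2])c2[oH+:4][c:3]1C)<-[P:1](C(C)C)(C(C)C)C(C)C`. In the starting complex Au7 carries triisopropylphosphine, and the same metal holds the alkyne carbons C3 and C6 side-on, with C6 attached to the ring. What happens here is the attack of an ortho heteroatom on an aryl alkyne bound to gold. As drawn, C3-O4 forms while Au7-C3 breaks. The source of energies and geometries is OrbMol v2, which is a neural network potential. The drawn product has a new five-membered ring made of O4, C3, C6 and two carbons of the old ring, with Au7 on C6 alone and the positive charge on O4.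

The forecaster had the structures, the type of step, the method and a remark on the start, but no number. The forecaster pictured the cationic gold gripping the alkyne and polarising it, with the methyl helping C3 carry positive charge and the metal slipping easily from C3 toward C6. It judged O4 a poor nucleophile, an enol-like hydroxyl already tied up with O2, and it saw the five-membered closure as an awkward approach. From that it expected a moderate barrier. The forecaster counted the new carbon-oxygen bond, the strong gold-vinyl bond and the furan-like ring in the product's favour, set the positive charge on a very acidic protonated oxygen, with no base to relieve it, against them, and judged the step mildly uphill. Only the hydrogen bond from H4 to O2 offered some relief, and the forecaster had it tightening in the product. It reasoned that an uphill step put the saddle point somewhat late, with the gold well slipped toward C6.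

Now the calculation, energies first. OrbMol v2 aims to copy ωB97M-V/def2-TZVPD, and a small network trained at this level on similar steps corrected the electronic energies. The whole carries one positive charge in all, and the counterion was left out. Gas-phase electronic energy is meant, measured from the starting minimum. The step needs an activation barrier of 19.0 kcal/mol. A single initial conformer stands behind the barrier. For the barrier the forecast was 14.0 kcal/mol, 5.0 kcal/mol too low. The second minimum sits 17.1 kcal/mol above the first, and that minimum keeps a barrier that comes to 1.9 kcal/mol for the way back. The guess for the end minus the start, 5.0 kcal/mol, turned out 12.1 kcal/mol too low. The electronic energies hold no zero-point energy, and with zero-point energy the reverse barrier lies under one kcal/mol. One barrier of the step, forward or back, lies near the error of the method.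

On to the geometry, starting with the new bond. At the top C3-O4 is 1.83 Å, at the finish 1.54 Å. On C3-O4 in the transition state the forecaster named 2.00 Å, which is 0.17 Å too long. Au7-C3 runs from 2.32 Å at the outset to 3.07 Å at the top and to 3.14 Å at the finish. The guess of 2.55 Å for Au7-C3 in the transition state was 0.52 Å too short. Then the slip of the metal onto C6. Au7-C6 goes from 2.25 Å at the outset to 2.09 Å at the top and to 2.07 Å at the finish. At the outset the angle Au7-C6-C3 is 77°, at the top 129°, at the finish 134°. At the top C6-C3 comes to 1.29 Å; it is 1.23 Å at the outset and 1.33 Å at the finish. The phosphine end comes next. Au7-P1 moves from 2.32 Å at the outset to 2.31 Å at the top and to 2.32 Å at the finish. The angle P1-Au7-C6 is 172° both at the top and at the finish. Did the hydrogen bond from H4 to O2 tighten in the product? The distance H4···O2 stands at 2.5 Å at the top, against 2.0 Å at the outset and 2.7 Å at the finish. The guess that this hydrogen bond would tighten in the product did not hold.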